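Start with what sits where. The diene `[CH2:3]=[CH:8]/[CH:1]=[CH:5]/Br` carries bromine on its terminal carbon C5; the other terminus, C3, is a plain methylene end, and C1 and C8 are the inner carbons. The partner `[CH2:2]=[CH:4]C(N)=O` has the primary amide group on C4, while C2 is its unsubstituted methylene end. Two bonds form: C3-C4 is a new bond and C5-C2 is a new bond. That closes a cyclohexene, `NC(=O)[C@H:4]1[CH2:3][CH:8]=[CH:1][C@H:5](Br)[CH2:2]1`, in which C8-C1 rises to a double bond. C3-C8 drops to a single bond, C1-C5 drops to a single bond, and C4-C2 drops to a single bond. At the transition state the reacting atoms form a ring of six atoms, and the path treated is the exo one, with the amide carbonyl group s-cis to the reacting C4-C2 double bond.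

Before any number, the view from the structures alone. The forecaster reasoned that bromine on a diene should hardly shift the barrier either way. It thought that bromine would add some cost at the terminus where a bond forms. The forecaster judged the amide to be a weaker help to the alkene than an ester or a cyano group would be. It expected the exo approach to cost somewhat against the endo one. Starting from its own idea of the parent diene with the same alkene, the forecaster expected a barrier slightly above that baseline. For the reaction energy the forecaster argued that trading two pi bonds for two sigma bonds in an unstrained six-membered ring should release much energy, and it expected the two substituents to reduce that payoff only slightly.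

Convention for these notes: the level is ωB97M-V/def2-TZVP//B3LYP-D3(BJ)/def2-SVP in the gas phase and the energies are given in electronic energy, unless something else is named; a barrier is counted from the separated molecules. For this saddle point I get a barrier in electronic energy above the separated molecules at ωB97M-V/def2-TZVP//B3LYP-D3(BJ)/def2-SVP in the gas phase that comes to 16.9 kcal/mol. The blind forecast of 21.5 kcal/mol for the barrier in electronic energy above the separated molecules at ωB97M-V/def2-TZVP//B3LYP-D3(BJ)/def2-SVP in the gas phase came out 4.6 kcal/mol too high. On the product side, the blind forecast of -38.0 kcal/mol for the reaction energy in electronic energy between the separate, relaxed molecules of the two sides at ωB97M-V/def2-TZVP//B3LYP-D3(BJ)/def2-SVP in the gas phase came out 12.4 kcal/mol too high.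

Now the starting point of the count. With the other zero the same saddle point has a barrier in electronic energy above the complex of the two partners at ωB97M-V/def2-TZVP//B3LYP-D3(BJ)/def2-SVP in the gas phase that comes to 19.7 kcal/mol. At the level of the geometry, counted from the complex of the two partners the barrier in electronic energy at B3LYP-D3(BJ)/def2-SVP in the gas phase is 4.7 kcal/mol higher than counted from the separated molecules. The depth of the complex is no sharp number here: in a double-zeta basis close partners borrow each other's basis functions, and that lowers both the complex and the transition state by a few kcal/mol against the separated molecules.

Next, other levels on the same geometries. Going from B3LYP-D3(BJ)/def2-SVP to B3LYP/6-31G(d)//B3LYP-D3(BJ)/def2-SVP, in electronic energy in the gas phase, raises the barrier, counted from the separated molecules, by 9.4 kcal/mol. With the correction kept, going from B3LYP-D3(BJ)/def2-SVP to B3LYP-D3(BJ)/6-31G(d)//B3LYP-D3(BJ)/def2-SVP, in electronic energy in the gas phase, moves the barrier, counted from the separated molecules, by 0.6 kcal/mol, which counts as about the same.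

The media come at the end. Going from the gas phase to a conductor-like polarizable continuum model of acetonitrile at B3LYP-D3(BJ)/def2-SVP, in electronic energy, raises the barrier, counted from the separated molecules, by 1.9 kcal/mol. Going from the gas phase to the SMD (solvation model based on density) continuum model of acetonitrile at B3LYP-D3(BJ)/def2-SVP, in electronic energy, raises the barrier, counted from the separated molecules, by 1.3 kcal/mol. For toluene, going from the gas phase to the SMD (solvation model based on density) continuum model of toluene at B3LYP-D3(BJ)/def2-SVP, in electronic energy, moves the barrier, counted from the separated molecules, by 0.8 kcal/mol, which counts as about the same.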